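`C/[CH:7]=[CH:6]/[CH:8]=[CH2:3].C[N:9]=[O:4]`

Two bonds to make: C7-N9 forms and C3-O4 forms. No bond breaks outright. The remaining changes are in bond order: C7-C6 drops to a single bond, C8-C3 drops to a single bond, N9-O4 drops to a single bond, and C6-C8 rises to a double bond.

Now the partners. The diene is `C=C/C=C/C`, with labels `C/[CH:7]=[CH:6]/[CH:8]=[CH2:3]`: a chain of four carbons running C7, C6, C8, C3, where C7 is doubly bonded to C6, C8 is doubly bonded to C3, and C6 is singly bonded to C8. C3 is a bare methylene end. C7 carries a methyl group, which stands trans to C8 across the double bond. C6 and C8 carry one hydrogen each.

The other partner is `CN=O`, with labels `C[N:9]=[O:4]`: a nitroso group, N9 doubly bonded to O4, with a methyl group on N9 and no substituent on O4.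

The whole change is `C/[CH:7]=[CH:6]/[CH:8]=[CH2:3].C[N:9]=[O:4]>>C[C@@H:7]1[CH:6]=[CH:8][CH2:3][O:4][N:9]1C`. The methyl-bearing C7 gets joined to the methyl-bearing N9, and the methylene end C3 gets joined to O4.

The product is `C[C@@H]1C=CCON1C`, with labels `C[C@@H:7]1[CH:6]=[CH:8][CH2:3][O:4][N:9]1C`. Its ring has six members, going round as C7, C6, C8, C3, O4, N9, with the oxygen and the nitrogen bonded to each other. The one double bond of the ring lies between C6 and C8. The methyl group of the diene stays on C7, now a ring carbon with one hydrogen and a stereocentre as drawn. The other methyl group stays on N9, so the two methyl groups sit on neighbouring ring atoms. C3 ends up as a ring methylene bound to O4. At the transition state the reacting atoms form a ring of six atoms, and the approach is exo.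

This reaction's class has a card, which rests on 54 reactions of our own computing; each is, as drawn, a hetero-Diels-Alder reaction of a diene with a heterodienophile, and has a path that joins its two ends; all of them are computed here along the path that takes the exo approach, form pairings other than those of a cyclopentadiene, a furan, butadiene or a 1-substituted open-chain diene with an aliphatic aldehyde, and have 7 to 10 non-hydrogen atoms in all. The level is ωB97M-V/def2-TZVP//B3LYP-D3(BJ)/def2-SVP in the gas phase, the energies are electronic, and a barrier counts from the separated molecules. The card's barriers have a median of 22.3 kcal/mol; eight of ten lie between 19.9 kcal/mol and 29.4 kcal/mol. How far such an estimate carries, the members show: left out in turn and given the median of the others, they are missed by 2.8 kcal/mol on the mean; for 52% of them the estimate lies within two kcal/mol. Left out in its turn, this reaction is given 22.3 kcal/mol. Computed for this reaction itself, the barrier is 21.1 kcal/mol. That lies inside the span of the card's middle eight tenths. The estimate missed by 1.2 kcal/mol, too high; that is smaller than the card's mean error of 2.8 kcal/mol. At the saddle point, for C7-N9 the card's middle eight tenths run from 1.74 Å to 2.08 Å, the card's estimate is 1.95 Å, the calculated length 1.95 Å; for C3-O4 the card's middle eight tenths run from 2.00 Å to 2.30 Å, the card's estimate is 2.19 Å, the calculated length 2.22 Å. By how far its bonds have changed, this is an early transition state.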